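The question: how high is the barrier of this step, and what number does it take in each kind of energy that can be quoted for one and the same saddle point?

As drawn, the step is `NC(=O)[c:1]1nc[cH:7][n:5][n:6]1.CC(C)(OC(F)(F)F)[C:8]#[CH:4]>>CC(C)(OC(F)(F)F)[c:8]1[c:1](C(N)=O)nc[cH:7][cH:4]1.[N:5]#[N:6]`. In the six-membered ring of `NC(=O)[c:1]1nc[cH:7][n:5][n:6]1`, C1 carries the carboxamide group and has N6 and the third ring nitrogen as neighbours, while C7 carries a hydrogen and has N5 as a neighbour; N5 and N6 are bonded to each other. In `[CH:4]#[C:8]C(C)(C)OC(F)(F)F`, C8 carries a tertiary carbon with two methyl groups and a trifluoromethoxy group, and C4 is the terminal carbon with its hydrogen. Two bonds form, C1-C8 and C7-C4, and two break, C1-N6 and N5-C7. N5 and N6 leave as dinitrogen, and a pyridine ring remains, with the carboxamide group on C1 and the tertiary group on the neighbouring C8.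

The step drawn here, read from left to right, is a Diels-Alder reaction of a triazine or pyridazine with an alkyne in which dinitrogen leaves in the same kinetic step. From the saddle point the path followed at this level leads down to the aromatic ring and dinitrogen; at the bicyclic adduct's geometry, far below the saddle point, it crosses a nearly flat shelf, falling only a little, without stopping at a minimum: on this path cycloaddition and loss of dinitrogen are one step.

How high does the saddle point stand above the separated molecules? How far does that number move from one kind of energy to the next? And where does the step end?

What follows is electronic energy at ωB97M-V/def2-TZVP on geometries from B3LYP-D3(BJ)/def2-SVP in the gas phase, with each barrier counted from the separated molecules, wherever nothing else is named. The saddle point carries a 22.0 kcal/mol barrier in electronic energy above the separated molecules at ωB97M-V/def2-TZVP//B3LYP-D3(BJ)/def2-SVP in the gas phase.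

Next in the series comes a 22.9 kcal/mol barrier in electronic energy with zero-point energy above the separated molecules at ωB97M-V/def2-TZVP//B3LYP-D3(BJ)/def2-SVP in the gas phase. As a shift, the barrier, counted from the separated molecules, moves by 0.9 kcal/mol when electronic energy with zero-point energy takes the place of electronic energy at B3LYP-D3(BJ)/def2-SVP in the gas phase: the two values count as about the same.

The calculation then arrives at a 22.3 kcal/mol barrier in enthalpy above the separated molecules at ωB97M-V/def2-TZVP//B3LYP-D3(BJ)/def2-SVP in the gas phase. Here the barrier, counted from the separated molecules, moves by 0.3 kcal/mol when enthalpy takes the place of electronic energy at B3LYP-D3(BJ)/def2-SVP in the gas phase: the two values count as about the same.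

The free energy of activation is the free energy of the saddle point minus that of the reactants in a chosen standard state, the quantity that enters the rate constant of transition-state theory.

For this step the calculation yields a 37.5 kcal/mol barrier in free energy (harmonic, 1 atm) above the separated molecules at ωB97M-V/def2-TZVP//B3LYP-D3(BJ)/def2-SVP in the gas phase. As a shift, the barrier, counted from the separated molecules, rises by 15.5 kcal/mol when free energy (harmonic, 1 atm) takes the place of electronic energy at B3LYP-D3(BJ)/def2-SVP in the gas phase.

The treatment of the low modes comes next, with a 38.0 kcal/mol barrier in free energy (low modes after Grimme, 1 atm) above the separated molecules at ωB97M-V/def2-TZVP//B3LYP-D3(BJ)/def2-SVP in the gas phase. In the same terms, the barrier, counted from the separated molecules, rises by 16.0 kcal/mol when free energy (low modes after Grimme, 1 atm) takes the place of electronic energy at B3LYP-D3(BJ)/def2-SVP in the gas phase.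

The standard state remains. With the harmonic treatment, the saddle point carries a 35.6 kcal/mol barrier in free energy (harmonic, 1 M) above the separated molecules at ωB97M-V/def2-TZVP//B3LYP-D3(BJ)/def2-SVP in the gas phase. As a shift, the barrier, counted from the separated molecules, rises by 13.6 kcal/mol when free energy (harmonic, 1 M) takes the place of electronic energy at B3LYP-D3(BJ)/def2-SVP in the gas phase.

With the low modes after Grimme, the figure is a 36.1 kcal/mol barrier in free energy (low modes after Grimme, 1 M) above the separated molecules at ωB97M-V/def2-TZVP//B3LYP-D3(BJ)/def2-SVP in the gas phase. Here the barrier, counted from the separated molecules, rises by 14.1 kcal/mol when free energy (low modes after Grimme, 1 M) takes the place of electronic energy at B3LYP-D3(BJ)/def2-SVP in the gas phase.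

That leaves the end of the step. The step has a reaction energy of -93.8 kcal/mol in electronic energy between the minima at the two ends of the path at B3LYP-D3(BJ)/def2-SVP in the gas phase. It also has a reaction energy of -97.2 kcal/mol in electronic energy between the minima at the two ends of the path at ωB97M-V/def2-TZVP//B3LYP-D3(BJ)/def2-SVP in the gas phase.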